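All four paths start from the same two molecules: the diene `FC(F)(F)/[CH:7]=[CH:9]/[CH:2]=[CH2:1]`, with the trifluoromethyl group on C7, and the alkene `NC(=O)[CH:5]=[CH2:4]`, with the amide group on C5. All four also change the same kinds of bonds. Two new carbon-carbon bonds form, one at each diene end, C1 and C7, and each of them goes to one alkene carbon, C4 or C5. C2-C9 rises to a double bond, and C1-C2, C9-C7 and C4-C5 each drop to a single bond. At every transition state the reacting atoms form a ring of six atoms, with the amide carbonyl group s-cis to the C4-C5 double bond in all four.

The fork is which diene end meets which alkene carbon. On the ortho paths C1-C4 and C7-C5 form, `FC(F)(F)/[CH:7]=[CH:9]/[CH:2]=[CH2:1].NC(=O)[CH:5]=[CH2:4]>>NC(=O)[C@H:5]1[C@H:7](C(F)(F)F)[CH:9]=[CH:2][CH2:1][CH2:4]1`: C5, with the amide group, ends up bonded directly to C7, with the trifluoromethyl group. On the meta paths C1-C5 and C7-C4 form, `FC(F)(F)/[CH:7]=[CH:9]/[CH:2]=[CH2:1].NC(=O)[CH:5]=[CH2:4]>>NC(=O)[C@H:5]1[CH2:1][CH:2]=[CH:9][C@H:7](C(F)(F)F)[CH2:4]1`: in the new ring C4 stands between C5 and C7. Each of these two ways goes by two names, exo and endo, with the same bonds changing. Exo ortho leads to `NC(=O)[C@@H:5]1[CH2:4][CH2:1][CH:2]=[CH:9][C@H:7]1C(F)(F)F` and endo ortho to `NC(=O)[C@@H:5]1[CH2:4][CH2:1][CH:2]=[CH:9][C@@H:7]1C(F)(F)F`; exo meta leads to `NC(=O)[C@H:5]1[CH2:1][CH:2]=[CH:9][C@H:7](C(F)(F)F)[CH2:4]1` and endo meta to `NC(=O)[C@H:5]1[CH2:1][CH:2]=[CH:9][C@@H:7](C(F)(F)F)[CH2:4]1`. Within each pair the drawn products differ in the configuration at C7.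

Questions to carry along. How long are the two new bonds at each transition state, and how far has each come? How high is each barrier? Do the two ortho paths, or the ortho and meta pairs, stand apart? And what differs between the saddle points themselves?

By bond order is meant the Wiberg bond order in the IAO basis, at B3LYP-D3(BJ)/def2-SVP.

Start with exo ortho, where C1 meets C4 and C7 meets C5. The saddle point shows lengths of 2.07 Å for C1-C4 and 2.45 Å for C7-C5 at the transition state of the exo ortho path. C1-C4 has covered 44% of the way to its product bond order, and C7-C5 has covered 28% of the way to its product bond order. One convention for every energy in these notes: barriers are counted from the separated molecules; unless something else is named they are given in electronic energy, in the gas phase, at ωB97M-V/def2-TZVP//B3LYP-D3(BJ)/def2-SVP. This saddle point comes to a barrier on the exo ortho path of 16.5 kcal/mol in electronic energy above the separated molecules at ωB97M-V/def2-TZVP//B3LYP-D3(BJ)/def2-SVP in the gas phase.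

Exo meta next, with the other pairing: C1 meets C5 and C7 meets C4. In the optimised structure I find lengths of 2.38 Å for C1-C5 and 2.16 Å for C7-C4 at the transition state of the exo meta path. C1-C5 has covered 30% of the way to its product bond order, and C7-C4 has covered 40% of the way to its product bond order. This saddle point has a barrier on the exo meta path of 16.8 kcal/mol in electronic energy above the separated molecules at ωB97M-V/def2-TZVP//B3LYP-D3(BJ)/def2-SVP in the gas phase.

Endo meta keeps that pairing under the other name. Its computed geometry has lengths of 2.36 Å for C1-C5 and 2.17 Å for C7-C4 at the transition state of the endo meta path. C1-C5 has covered 30% of the way to its product bond order, and C7-C4 has covered 39% of the way to its product bond order. Next comes a barrier on the endo meta path of 17.2 kcal/mol in electronic energy above the separated molecules at ωB97M-V/def2-TZVP//B3LYP-D3(BJ)/def2-SVP in the gas phase.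

Endo ortho goes back to C1 meeting C4 and C7 meeting C5. The calculation has lengths of 2.10 Å for C1-C4 and 2.42 Å for C7-C5 at the transition state of the endo ortho path here. C1-C4 has covered 44% of the way to its product bond order, and C7-C5 has covered 28% of the way to its product bond order. Here the saddle point has a barrier on the endo ortho path of 15.7 kcal/mol in electronic energy above the separated molecules at ωB97M-V/def2-TZVP//B3LYP-D3(BJ)/def2-SVP in the gas phase.

Now the four side by side, beginning with the two ortho paths. The barrier in electronic energy above the separated molecules at ωB97M-V/def2-TZVP//B3LYP-D3(BJ)/def2-SVP in the gas phase of the endo ortho path and that of the exo ortho path lie 0.8 kcal/mol apart, which counts as about the same. The endo ortho path and the exo ortho path lie too close to name a winner.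

Then the ortho paths against the meta ones, one pairing at a time. Within the endo names, the barrier in electronic energy above the separated molecules at ωB97M-V/def2-TZVP//B3LYP-D3(BJ)/def2-SVP in the gas phase on the endo ortho path, 15.7 kcal/mol, is lower than that on the endo meta path, 17.2 kcal/mol. Within the exo names, the barrier in electronic energy above the separated molecules at ωB97M-V/def2-TZVP//B3LYP-D3(BJ)/def2-SVP in the gas phase on the exo meta path, 16.8 kcal/mol, and that on the exo ortho path, 16.5 kcal/mol, are about the same. Across the two names, the barrier in electronic energy above the separated molecules at ωB97M-V/def2-TZVP//B3LYP-D3(BJ)/def2-SVP in the gas phase on the exo ortho path, 16.5 kcal/mol, and that on the endo meta path, 17.2 kcal/mol, are about the same. Exo meta set beside endo ortho: from the exo meta path to the endo ortho path the barrier in electronic energy above the separated molecules at ωB97M-V/def2-TZVP//B3LYP-D3(BJ)/def2-SVP in the gas phase goes down by 1.1 kcal/mol, from 16.8 kcal/mol to 15.7 kcal/mol. The series as a whole shows a range of 1.5 kcal/mol between the lowest and the highest value of the barrier in electronic energy above the separated molecules at ωB97M-V/def2-TZVP//B3LYP-D3(BJ)/def2-SVP in the gas phase in the series.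

What about the saddle points themselves? Where do they sit along the path? The transition state is early in all four paths. Which new bond is the shorter one in each? On the ortho side, C7-C5 at the transition state of the exo ortho path, 2.45 Å, is longer than C1-C4, 2.07 Å, and C7-C5 at the transition state of the endo ortho path, 2.42 Å, is longer than C1-C4, 2.10 Å. On the meta side, C7-C4 at the transition state of the exo meta path, 2.16 Å, is shorter than C1-C5, 2.38 Å, and C7-C4 at the transition state of the endo meta path, 2.17 Å, is shorter than C1-C5, 2.36 Å. Then, on the progress of the new bonds, C1-C4 is further along than C7-C5 at the transition state of the exo ortho path.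

Last question: how do the four reaction energies line up? In rising order of the reaction energy in electronic energy between the separate, relaxed molecules of the two sides at ωB97M-V/def2-TZVP//B3LYP-D3(BJ)/def2-SVP in the gas phase: the exo meta path, -49.1 kcal/mol, and the exo ortho path, -49.0 kcal/mol, and the endo meta path, -48.6 kcal/mol, about the same; the endo ortho path, -45.7 kcal/mol.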